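Put yourself where the forecaster stood. It could see the two structures, the bonds that change, the level and the medium, and it could see no number of the calculation. Here is the step as drawn: `C/[CH:4]=[CH:8]/[CH:3]=[CH2:9].C/[N:7]=[CH:1]/C1CC1>>C[C@H:4]1[CH:8]=[CH:3][CH2:9][N:7](C)[C@H:1]1C1CC1`. As drawn, from left to right, this step is a hetero-Diels-Alder reaction of a diene with a heterodienophile. Partner A is `[CH2:9]=[CH:3]/[CH:8]=[CH:4]/C`, which bears C3, C4, C8 and C9, and partner B is `C/[N:7]=[CH:1]/C1CC1`, which bears C1 and N7.

What can you read off these drawings? Walk along partner A: C4 carries a methyl group and is double-bonded to C8, C8 is joined to C3, and C3 is double-bonded to the methylene end, C9. In partner B, C1 carries a cyclopropyl group and is double-bonded to N7, and N7 carries a methyl group. Which bonds must form? Two of them: C4-C1 forms between the methyl-bearing carbon and the cyclopropyl-bearing carbon, and C9-N7 forms between the methylene end and the nitrogen. That closes a six-membered ring of C4, C8, C3, C9, N7 and C1. In the drawn product, C8-C3 rises to a double bond, while C4-C8, C3-C9 and C1-N7 each drop to a single bond.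

Keep the calculation closed for a moment and follow the forecaster. What did it make of the barrier? The forecaster thought partner B unactivated, with only a methyl group on N7 and a weakly donating cyclopropyl group on C1. It reasoned that neither partner would be strongly polarized toward the other. It expected a barrier like that of a parent hydrocarbon case, raised by the freedom lost in the free-energy count and by the substituents at both ends of C4-C1.

And the bond lengths? The forecaster thought C1 would be the more electrophilic end of partner B. It reasoned that the carbon-carbon bond should develop ahead of the bond to nitrogen. The forecaster expected C4-C1 to be the shorter forming bond and C9-N7 the longer one.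

And the look of the transition state? The forecaster judged that it would be central, because the diene would only partly lose its conjugation and the new bonds would still be long beside those of the product.

Now open the calculation. How high is the barrier? The setting, unless another is named: free energy (low modes after Grimme, 1 atm), ωB97M-V/def2-TZVP//B3LYP-D3(BJ)/def2-SVP, the gas phase, with a barrier measured from the separated molecules. Level after level on the same structures (the saddle point and the minima on both sides, from B3LYP-D3(BJ)/def2-SVP), the barrier in free energy (low modes after Grimme, 1 atm) above the separated molecules in the gas phase reads 38.6 kcal/mol at B3LYP-D3(BJ)/def2-SVP, 50.8 kcal/mol at B3LYP/6-31G(d), 42.8 kcal/mol at B3LYP-D3(BJ)/def2-TZVP, 45.4 kcal/mol at ωB97X-D/def2-TZVP and 44.4 kcal/mol at ωB97M-V/def2-TZVP. The blind forecast of 32.0 kcal/mol for the barrier in free energy (low modes after Grimme, 1 atm) above the separated molecules at ωB97M-V/def2-TZVP//B3LYP-D3(BJ)/def2-SVP in the gas phase turned out 12.4 kcal/mol too low. For the step as a whole, the calculation gives a -10.2 kcal/mol reaction energy at ωB97M-V/def2-TZVP//B3LYP-D3(BJ)/def2-SVP in the gas phase, in free energy (low modes after Grimme, 1 atm), between the separate, relaxed molecules of the two sides.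

Next, the geometry. Take the bond between the two substituted carbons. The optimised structures have a C4-C1 distance of 1.56 Å at the product end of the path and a C4-C1 distance of 2.19 Å at the transition state. The forecast of 2.20 Å for C4-C1 turned out 0.01 Å too long, which counts as a hit.

Now the bond to nitrogen. Along the computed path you meet a C9-N7 distance of 1.46 Å at the product end of the path and a C9-N7 distance of 2.04 Å at the transition state. The forecast of 2.38 Å for C9-N7 turned out 0.34 Å too long.

Lengths are one measure, and bond orders are another. The bond orders are of Wiberg's kind, in the IAO basis and the charges are IAO charges, at B3LYP-D3(BJ)/def2-SVP. How far have the bonds come at the saddle point? The saddle point shows C4-C1 with a bond order of 0.38 at the transition state and C9-N7 with a bond order of 0.45. Inside partner A stand C8-C3 with a bond order of 1.42, C4-C8 with a bond order of 1.42 and C3-C9 with a bond order of 1.43. In partner B stands C1-N7 with a bond order of 1.46. C4-C1 stands at 39% of its change in bond order, and C9-N7 stands at 44% of its change in bond order. The two forming bonds have made 42% of their change in bond order on average, with a synchronicity of 0.94 at the transition state. Along the path the bonds change in one stage. The blind forecast that the transition state would be central holds: this is a central transition state.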